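Notes to self on this one. Bonds first, in `N#Cc1ccc([C:1]#[N+:4][S-:7])cc1.C[C:5]#[C:6]Br>>C[c:5]1[s:7][n:4][c:1](-c2ccc(C#N)cc2)[c:6]1Br`: C1-C6 forms and S7-C5 forms, and no bond drawn on the left breaks. Both C1-N4 and C6-C5 are drawn triple on the left and stand as ring bonds on the right. N4 carries the positive formal charge and S7 the negative one. C1 keeps its cyanophenyl ring, C6 its bromine and C5 its methyl group. The product has a five-membered ring of sulfur, nitrogen and three carbons.

As drawn, from left to right, this step is a 1,3-dipolar cycloaddition of a nitrile sulfide to an alkyne.

How high is this step? One saddle point can be quoted as several numbers, all correct: which kind of energy is meant, and from which zero is it counted?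

My default for these notes: energies are given in electronic energy at ωB97M-V/def2-TZVP//B3LYP-D3(BJ)/def2-SVP in the gas phase, unless something else is named, and a barrier is counted from the separated molecules. On that footing the saddle point has a barrier of 12.1 kcal/mol in electronic energy above the separated molecules at ωB97M-V/def2-TZVP//B3LYP-D3(BJ)/def2-SVP in the gas phase.

Now I walk through the kinds of energy. Zero-point energy comes in next, and the step shows a barrier of 12.6 kcal/mol in electronic energy with zero-point energy above the separated molecules at ωB97M-V/def2-TZVP//B3LYP-D3(BJ)/def2-SVP in the gas phase. Going from electronic energy to electronic energy with zero-point energy at B3LYP-D3(BJ)/def2-SVP in the gas phase moves the barrier, counted from the separated molecules, by 0.5 kcal/mol, which counts as about the same. Enthalpy is the next stop, where the step has a barrier of 12.4 kcal/mol in enthalpy above the separated molecules at ωB97M-V/def2-TZVP//B3LYP-D3(BJ)/def2-SVP in the gas phase. Free energy comes after that, with harmonic vibrations, and the saddle point has a barrier of 22.9 kcal/mol in free energy (harmonic, 1 atm) above the separated molecules at ωB97M-V/def2-TZVP//B3LYP-D3(BJ)/def2-SVP in the gas phase. Going from electronic energy to free energy (harmonic, 1 atm) at B3LYP-D3(BJ)/def2-SVP in the gas phase raises the barrier, counted from the separated molecules, by 10.8 kcal/mol.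

Low modes after Grimme: each vibration's entropy lies between that of a harmonic oscillator and that of a free rotor, the softer the vibration the closer to the rotor, while zero-point energy and enthalpy stay harmonic. With that treatment the step has a barrier of 24.3 kcal/mol in free energy (low modes after Grimme, 1 atm) above the separated molecules at ωB97M-V/def2-TZVP//B3LYP-D3(BJ)/def2-SVP in the gas phase.

The final switch is the standard state. Harmonic vibrations give a barrier of 21.0 kcal/mol in free energy (harmonic, 1 M) above the separated molecules at ωB97M-V/def2-TZVP//B3LYP-D3(BJ)/def2-SVP in the gas phase. The Grimme treatment gives a barrier of 22.4 kcal/mol in free energy (low modes after Grimme, 1 M) above the separated molecules at ωB97M-V/def2-TZVP//B3LYP-D3(BJ)/def2-SVP in the gas phase.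

So far every count began at the separated molecules. What about the complex of the two partners, the minimum at the reactant end of the path? That zero gives a barrier of 18.7 kcal/mol in electronic energy above the complex of the two partners at ωB97M-V/def2-TZVP//B3LYP-D3(BJ)/def2-SVP in the gas phase. With the same low-mode treatment and standard state, the free-energy count from there comes to a barrier of 19.5 kcal/mol in free energy (low modes after Grimme, 1 M) above the complex of the two partners at ωB97M-V/def2-TZVP//B3LYP-D3(BJ)/def2-SVP in the gas phase. How far apart do the two zeros lie? Counted from the complex of the two partners the barrier in electronic energy at B3LYP-D3(BJ)/def2-SVP in the gas phase is 8.2 kcal/mol higher than counted from the separated molecules. One caution: in a basis of this size each partner borrows the other's basis functions once the two are close, which lowers the complex and the transition state by a few kcal/mol against the separated molecules (basis-set superposition).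

Where does the step lead? The step has a reaction energy in electronic energy between the minima at the two ends of the path at ωB97M-V/def2-TZVP//B3LYP-D3(BJ)/def2-SVP in the gas phase that comes to -84.6 kcal/mol. The path has a reaction energy in electronic energy between the minima at the two ends of the path at B3LYP-D3(BJ)/def2-SVP in the gas phase that comes to -74.6 kcal/mol.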